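`C=C/[CH:8]=[CH:7]\[CH:9]=[CH:2]/[CH2:6]c1ccoc1>>C=C[CH2:8]/[CH:7]=[CH:9]\[CH:2]=[CH:6]\c1ccoc1`

`C=C/[CH:8]=[CH:7]\[CH:9]=[CH:2]/[CH2:6]C1CCCC1>>C=C[CH2:8]/[CH:7]=[CH:9]\[CH:2]=[CH:6]\C1CCCC1`

Each of the two reactions drawn here, read from left to right, is a [1,5]-sigmatropic hydrogen shift.

The same chain of carbons reacts in the 3-furyl member and in the cyclopentyl member. Each reactant is an open-chain triene: a terminal vinyl unit is joined to C8, C8 is double-bonded to C7, C7 is joined to C9, C9 is double-bonded to C2, and C2 is joined to C6, a saturated carbon bearing two hydrogens, one of them H6, and the varied group. In both members the H6-C6 bond breaks and the H6-C8 bond forms. C7-C8 drops to a single bond, and so does C2-C9; C9-C7 rises to a double bond, and so does C6-C2. The one group that differs stands directly on C6, an atom that loses its bond to H6. The 3-furyl group is a five-membered ring of four carbons and one oxygen, attached through a ring carbon that has no bond to the oxygen; the cyclopentyl group is a saturated ring of five carbons. Each product holds a diene running through C7, C9, C2 and C6, with the varied group on C6 and, on C7, the now saturated C8 carrying the vinyl unit.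

Both members' barriers are counted from the reactant at its lowest located minimum; gaps of 1.0 kcal/mol or less are left uncalled; the numbers compared are electronic energies in the gas phase; the energies at both levels rest on the geometries optimised at B3LYP-D3(BJ)/def2-SVP.

At B3LYP-D3(BJ)/def2-SVP the barrier is 36.4 kcal/mol for the 3-furyl member and 39.8 kcal/mol for the cyclopentyl member, a gap of 3.4 kcal/mol with the 3-furyl member as the lower.

At ωB97M-V/def2-TZVP the calculation gives 39.6 kcal/mol for the 3-furyl member and 41.8 kcal/mol for the cyclopentyl member: the two lie 2.2 kcal/mol apart, and the 3-furyl member has the lower barrier.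

The change from B3LYP-D3(BJ)/def2-SVP to ωB97M-V/def2-TZVP moves the 3-furyl member's barrier by +3.2 kcal/mol and the cyclopentyl member's by +2.0 kcal/mol: the gap (the cyclopentyl member's barrier less the 3-furyl member's) goes from +3.4 kcal/mol to +2.2 kcal/mol and so moves by 1.2 kcal/mol.

Taking the counted pairs of the class together, 243 pairs of 139 reactions, by size, the median move is 2.5 kcal/mol for a barrier and 0.6 kcal/mol for a gap, and eight gaps of ten move by 1.0 kcal/mol or less; the order that is called at B3LYP-D3(BJ)/def2-SVP, in 113 pairs, stands at ωB97M-V/def2-TZVP in 89, is turned round in none and is too close to call in 24; the class's count takes in this pair too.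

Where a further pair of the class comes in, the estimate of the gap at ωB97M-V/def2-TZVP is the gap at B3LYP-D3(BJ)/def2-SVP, to within 1.0 kcal/mol in eight cases of ten; a barrier by itself moves by 2.5 kcal/mol in the median, at least twice as far as a gap (0.6 kcal/mol); the 1.0 kcal/mol comes from the spread of the gaps' moves and says nothing of the error of either level.

With 1.2 kcal/mol, the move of this pair's gap lies beyond the allowance of 1.0 kcal/mol; the 3-furyl member has the lower barrier at B3LYP-D3(BJ)/def2-SVP and at ωB97M-V/def2-TZVP alike: the order holds.

How often such an estimate holds was counted on some computed cases of the class; for further cases it may hold less often.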